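`CC([C@]1(c2ccc3c(N)nc[n:1]n32)[C@H](O)[C@H](O)[C@@H](CO)O1)=O.C[CH2:8][Br:5]`

Two bonds to track: N1-C8 and C8-Br5, in `CC([C@]1(c2ccc3c(N)nc[n:1]n32)[C@H](O)[C@H](O)[C@@H](CO)O1)=O.C[CH2:8][Br:5]>>[CH2:8](C)[n+:1]1cnc(N)c2ccc(n21)[C@]1([C@@H]([C@H](O)[C@H](O1)CO)O)C(=O)C.[Br-:5]`. N1-C8 is the new bond, and C8-Br5 is lost. The drawing shows an SN2 attack on an alkyl halide by the ring nitrogen of a pyridine-type ring.

Reading the drawing: N1 is a ring nitrogen of the fused bicycle, bonded to the ring-fusion nitrogen and to a ring carbon. C8 is the methylene carbon of the bromoethane, carrying the bromine and the methyl group. On the product side N1 carries the ethyl group and a formal positive charge, and the bromine is a bromide ion with a formal negative charge. Two neutral molecules on the left, a pair of ions on the right. The oxygen ring with its acetyl and hydroxyl groups, and the amino group, are outside the bonds that change.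

How high is the saddle point between these two sides? And is there one answer to that, or several, depending on the kind of energy and on the zero?

Fixing the convention for these notes: gas-phase electronic energy is meant, counted from the separate molecules, if nothing else is said. The source of the geometries and energies is a neural network potential, OrbMol v2. With that settled, the saddle point comes out with a 37.9 kcal/mol barrier above the separate molecules, in electronic energy. The path was followed from one initial conformer.

That is the bare number, so next comes the kind of energy. Note to self on the low-mode treatment after Grimme: each vibration's entropy lies between that of a harmonic oscillator and that of a free rotor, closer to the rotor the softer the vibration, while zero-point energy and enthalpy stay harmonic. The barrier from the separated molecules rises by 13.6 kcal/mol once free energy (298 K, 1 atm, low modes after Grimme) takes the place of electronic energy. The calculation then has a 51.5 kcal/mol barrier above the isolated molecules, in free energy.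

Now the zero. From where is the barrier counted? The substrate and the bromoethane can be taken apart from each other or as a pair, and each choice gives a zero of its own. Back in electronic energy, the saddle point stands at a 46.4 kcal/mol barrier above the two partners' complex, in electronic energy. Counting from the two partners' complex instead of the isolated molecules puts 8.5 kcal/mol on the electronic barrier. In free energy, the computed figure is a 45.9 kcal/mol barrier above the complex of the two partners, in free energy. The potential was fitted to ωB97M-V in def2-TZVPD.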